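`C=[C:5]([O:6]O)[CH:3](C)[OH:2]`

Look at what is drawn before anything else. C5 is an alkene carbon, doubly bonded to a methylene end, and it carries a hydroperoxy group through O6. Its neighbour C3 is a saturated carbon with a methyl group, a hydrogen and a hydroxyl group, whose oxygen is O2. The reaction as drawn is `C=[C:5]([O:6]O)[CH:3](C)[OH:2]>>C=[C:5]([OH:2])[CH:3](C)[O:6]O`. What has moved? Compare the two sides and you see that O2 and O6 have traded carbons: C3-O2 and C5-O6 break, C3-O6 and C5-O2 form. At the transition state the reacting atoms make a ring of four atoms.

What would you predict from this drawing alone? The forecaster reasoned that an exchange through a four-centre array would be among the costliest steps one can write for a closed-shell molecule. It argued that the oxygens would be poorly suited to bridging two carbons at once. The forecaster thought the hydroperoxy group the better leaving group, and it expected C5-O6 to loosen first. The forecaster expected O2 to swing toward C5 while still attached to C3, and it reasoned that C5-O2 would run ahead of C3-O6. The capture of O6 by C3 and the rupture of C3-O2 should complete only on the descent. The forecaster concluded that the path would read as two consecutive stages: the bridging of O2 with loss of O6, then the capture of O6 by C3. The product should lie near the reactant in energy, and that would place the transition state central.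

Now to the calculation. For its numbers, barriers are counted from the minimum at the reactant end of the path; unless something else is named they are given in electronic energy, in the gas phase, at B3LYP-D3(BJ)/def2-SVP. Charges are IAO charges and bond orders are Wiberg bond orders in the IAO basis. Keep your eye on O2 and O6: at 2% of the stretch of the path in which the bonds change the electronic energy at B3LYP-D3(BJ)/def2-SVP in the gas phase is 27.0 kcal/mol above the minimum at the reactant end of the path, with C3-O6 at 2.30 Å (bond order 0.02), C5-O2 at 2.25 Å (0.03), C3-O2 at 1.48 Å (0.92), C5-O6 at 1.62 Å (0.85).

Where does the transition state lie? The transition state lies at 49% of the stretch of the path in which the bonds change. The blind forecast that the transition state would be central holds: the four forming and breaking bonds have made 49% of their change in bond order at the transition state, on average: by that measure (under 40% early, over 60% late) it is central; where it lies on the way, in per cent of the stretch, is another measure.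

How high does the path climb? The calculation gives a barrier of 98.7 kcal/mol in electronic energy above the minimum at the reactant end of the path at ωB97M-V/def2-TZVP//B3LYP-D3(BJ)/def2-SVP in the gas phase. The barrier on the path itself comes to a barrier of 97.1 kcal/mol in electronic energy above the minimum at the reactant end of the path at B3LYP-D3(BJ)/def2-SVP in the gas phase. The blind forecast of 50.0 kcal/mol for the barrier in electronic energy above the minimum at the reactant end of the path at B3LYP-D3(BJ)/def2-SVP in the gas phase came out 47.1 kcal/mol too low.

Do the four bonds change together or one after the other? Along the path C3-O6 lags behind C5-O6, and along the path C5-O2 lags behind C5-O6. Now the pair C5-O2 and C3-O6. The blind forecast that C5-O2 would change before C3-O6 along the path stays open: the calculation does not settle it. On the shape of the whole path, the forecast that the path would run in two stages does not hold: the path runs in one stage.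

Back to O2 and O6: at 100% of the stretch of the path in which the bonds change the electronic energy at B3LYP-D3(BJ)/def2-SVP in the gas phase is 18.4 kcal/mol above the minimum at the reactant end of the path, with C3-O6 at 1.54 Å (bond order 0.88), C5-O2 at 1.44 Å (0.96), C3-O2 at 2.22 Å (0.03), C5-O6 at 2.36 Å (0.02). At 100% of that stretch the path is not yet at its end: the energy there lies 24.1 kcal/mol above the minimum at the product end of the path. The step comes out with a -5.7 kcal/mol reaction energy in electronic energy between the minima at the two ends of the path at B3LYP-D3(BJ)/def2-SVP in the gas phase. At this level the product lies lower than in the forecast, which put it near the reactant in energy.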